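Good morning, everyone. Start with what sits on the reacting atoms. Take the diene `Br[C:9]([CH:1]=[CH2:2])=[CH2:5]`. Bromine sits on C9, and C9 carries two neighbours: the methylene end C5 and C1, which is joined to the methylene end C2. Now the aldehyde `COc1ccccc1[CH:8]=[O:6]`. The aldehyde carbon C8 stands on a benzene ring, the methoxy group sits on the ring atom next door, and O6 is the carbonyl oxygen.

What can these two do? Two ends of the diene meet two ends of the carbonyl group, so a six-membered ring closes. And where is the fork? On the para paths C2-C8 forms and C5-O6 forms, as in `Br[C:9]([CH:1]=[CH2:2])=[CH2:5].COc1ccccc1[CH:8]=[O:6]>>COc1ccccc1[C@H:8]1[CH2:2][CH:1]=[C:9](Br)[CH2:5][O:6]1`. On the meta paths the ends swap: C5-C8 forms and C2-O6 forms, as in `Br[C:9]([CH:1]=[CH2:2])=[CH2:5].COc1ccccc1[CH:8]=[O:6]>>COc1ccccc1[C@@H:8]1[CH2:5][C:9](Br)=[CH:1][CH2:2][O:6]1`. Either way C1-C9 rises to a double bond and C1-C2, C5-C9 and C8-O6 drop to single bonds. Each of these two ways of joining the ends goes by a second name as well, endo or exo, and you have four paths from the same starting structures: endo para, exo meta, endo meta and exo para.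

What would a forecaster say from the structures alone? The forecaster reasoned that the lone pairs of bromine on C9 would send the nucleophilic character of the diene to C5. It thought that C8 would bond to C5 and that O6 would close onto C2. The forecaster expected that both meta paths would have barriers below both para paths. The forecaster thought that an aryl ring lying over the diene would bring extra stabilization, and it expected that endo would lie below exo within each pair. The forecaster judged that the barriers would rise from endo meta through exo meta and endo para to exo para.

Now the energies. Unless something else is named, an energy here is an electronic energy at ωB97M-V/def2-TZVP on geometries from B3LYP-D3(BJ)/def2-SVP in the gas phase and a barrier is counted from the separated molecules. The blind forecast that the barriers would rise in the order the endo meta path, the exo meta path, the endo para path and the exo para path holds as far as the calculation tells them apart: in rising order of the barrier in electronic energy above the separated molecules at ωB97M-V/def2-TZVP//B3LYP-D3(BJ)/def2-SVP in the gas phase: the endo meta path, 22.2 kcal/mol; the endo para path, 25.2 kcal/mol, and the exo meta path, 25.2 kcal/mol, about the same; the exo para path, 27.3 kcal/mol.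

Take the regiochemistry among the endo paths: the endo meta path is favoured over the endo para path, of the paths computed. In numbers, the barrier in electronic energy above the separated molecules at ωB97M-V/def2-TZVP//B3LYP-D3(BJ)/def2-SVP in the gas phase of the endo para path lies 3.0 kcal/mol above that of the endo meta path. What of the meta pair? The barrier in electronic energy above the separated molecules at ωB97M-V/def2-TZVP//B3LYP-D3(BJ)/def2-SVP in the gas phase of the endo meta path lies 3.0 kcal/mol below that of the exo meta path. How wide is the series? Across all four, the calculation comes to a range of 5.1 kcal/mol between the lowest and the highest value of the barrier in electronic energy above the separated molecules at ωB97M-V/def2-TZVP//B3LYP-D3(BJ)/def2-SVP in the gas phase in the series.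

Now the transition states. The charges are IAO charges and the bond orders are of Wiberg's kind, in the IAO basis, at B3LYP-D3(BJ)/def2-SVP. How far have the new bonds come? C2-C8 has covered 44% of the way to its product bond order at the transition state of the endo para path, and C5-O6 has covered 44% of the way to its product bond order. C5-O6 and C2-C8 are about equally far along at the transition state of the endo para path.

Turn to the exo meta path. C5-C8 has covered 44% of the way to its product bond order at the transition state of the exo meta path, and C2-O6 has covered 43% of the way to its product bond order. C5-C8 and C2-O6 are about equally far along at the transition state of the exo meta path.

Now the endo meta path. C5-C8 has covered 46% of the way to its product bond order at the transition state of the endo meta path, and C2-O6 has covered 44% of the way to its product bond order. At the transition state of the endo meta path, C5-C8 and C2-O6 are about equally far along.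

That leaves the exo para path. C2-C8 has covered 41% of the way to its product bond order at the transition state of the exo para path, and C5-O6 has covered 46% of the way to its product bond order. C5-O6 and C2-C8 are about equally far along at the transition state of the exo para path. Where does that put the saddle points along the way? The transition state is central in all four paths.

What do the diene ends carry at these points? The charges there are -0.30 e on C5 at the transition state of the endo meta path and -0.12 e on C2. Beside them stand -0.28 e on C2 at the transition state of the endo para path and -0.13 e on C5.

And the products? In rising order of the reaction energy in electronic energy between the separate, relaxed molecules of the two sides at ωB97M-V/def2-TZVP//B3LYP-D3(BJ)/def2-SVP in the gas phase: the exo meta path, -26.8 kcal/mol, and the endo meta path, -26.7 kcal/mol, and the endo para path, -26.3 kcal/mol, and the exo para path, -26.3 kcal/mol, about the same.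

One last look, for the endo pair, with the geometries' own energies: the calculation comes to a barrier on the endo meta path of 17.1 kcal/mol in electronic energy above the separated molecules at B3LYP-D3(BJ)/def2-SVP in the gas phase. Next to it stands a barrier on the endo para path of 19.9 kcal/mol in electronic energy above the separated molecules at B3LYP-D3(BJ)/def2-SVP in the gas phase.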